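Look at the step as drawn: `N#C[C:9]1=[CH:3]C[CH:2]=[CH:5]1.C[C:8](C1CC1)=[S:4]>>C[C@:8]1(C2CC2)[C@@H:3]2C[C@@H:2]([CH:5]=[C:9]2C#N)[S:4]1`. What sits on or next to the reacting atoms? The five-membered ring carries a cyano group on C9, and C9 is joined to C3, one end of the diene. The other end, C2, is joined to C5, which carries hydrogen and no further group. A methylene group links C3 and C2 inside the ring. On the other partner, C8 carries a methyl group and a cyclopropyl group, and S4 is bound to C8 alone.

Which bonds must change? C3-C8 forms and C2-S4 forms, both as new bonds. C8-S4 drops to a single bond, C3-C9 drops to a single bond, C5-C2 drops to a single bond, and C9-C5 rises to a double bond. As drawn, from left to right, this step is a hetero-Diels-Alder reaction of a diene with a thiocarbonyl compound. At the transition state the reacting atoms form a ring of six atoms, and the shape is endo, with cyclopropyl as the reference group.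

So what is open? How high is the barrier at this one saddle point, and which number do you mean when you say "the barrier"? Does the kind of energy move it? Does the starting point of the count?

You need a convention. The setting, unless another is named: electronic energy, ωB97M-V/def2-TZVP//B3LYP-D3(BJ)/def2-SVP, the gas phase, with a barrier measured from the separated molecules.

Start on the bottom rung of the ladder: this saddle point has a barrier of 11.2 kcal/mol in electronic energy above the separated molecules at ωB97M-V/def2-TZVP//B3LYP-D3(BJ)/def2-SVP in the gas phase. The next rung is a barrier of 12.9 kcal/mol in electronic energy with zero-point energy above the separated molecules at ωB97M-V/def2-TZVP//B3LYP-D3(BJ)/def2-SVP in the gas phase. Then comes a barrier of 12.3 kcal/mol in enthalpy above the separated molecules at ωB97M-V/def2-TZVP//B3LYP-D3(BJ)/def2-SVP in the gas phase.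

The free energy of activation is the difference in free energy between the transition state and the starting point of the count, and it is the quantity that enters a rate constant. Here you find a barrier of 27.0 kcal/mol in free energy (harmonic, 1 atm) above the separated molecules at ωB97M-V/def2-TZVP//B3LYP-D3(BJ)/def2-SVP in the gas phase. What about the low modes? Treated after Grimme, they give a barrier of 27.2 kcal/mol in free energy (low modes after Grimme, 1 atm) above the separated molecules at ωB97M-V/def2-TZVP//B3LYP-D3(BJ)/def2-SVP in the gas phase. And the standard state? The harmonic treatment now gives a barrier of 25.1 kcal/mol in free energy (harmonic, 1 M) above the separated molecules at ωB97M-V/def2-TZVP//B3LYP-D3(BJ)/def2-SVP in the gas phase. With the low modes after Grimme you have a barrier of 25.3 kcal/mol in free energy (low modes after Grimme, 1 M) above the separated molecules at ωB97M-V/def2-TZVP//B3LYP-D3(BJ)/def2-SVP in the gas phase.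

From where has all of this been counted? So far, from the separated molecules. The two partners also form a complex, and that complex is a second zero. Take it as your zero and you have a barrier of 18.3 kcal/mol in electronic energy above the complex of the two partners at ωB97M-V/def2-TZVP//B3LYP-D3(BJ)/def2-SVP in the gas phase. In free energy the same zero brings a barrier of 22.3 kcal/mol in free energy (harmonic, 1 atm) above the complex of the two partners at ωB97M-V/def2-TZVP//B3LYP-D3(BJ)/def2-SVP in the gas phase.

How far apart do the two zeros lie? Counted from the complex of the two partners the barrier in electronic energy at B3LYP-D3(BJ)/def2-SVP in the gas phase is 9.1 kcal/mol higher than counted from the separated molecules. The depth of the complex is no sharp number here: in a double-zeta basis close partners borrow each other's basis functions, and that lowers both the complex and the transition state by a few kcal/mol against the separated molecules.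

Where does the step lead? The path ends with a -15.3 kcal/mol reaction energy in electronic energy between the minima at the two ends of the path at B3LYP-D3(BJ)/def2-SVP in the gas phase. The step closes with a -19.8 kcal/mol reaction energy in electronic energy between the minima at the two ends of the path at ωB97M-V/def2-TZVP//B3LYP-D3(BJ)/def2-SVP in the gas phase.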